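`C[C:7](=O)[N:1](C)N[C:4](N)=[O:8]`

Read from the drawing, N1 carries a methyl group and an acetyl group whose carbonyl carbon is C7, while C4, two bonds away along the chain, carries an amino group and the doubly bonded oxygen O8. The reaction as drawn is `C[C:7](=O)[N:1](C)N[C:4](N)=[O:8]>>C[C:7](=O)[O:8][C:4]1(N)N[N:1]1C`. The steps classed with this one are steps that start from one molecule, taken from two public data sets and computed anew; they share one pattern of bonds with it: a carbon-nitrogen bond forms, a carbon-oxygen bond forms, a carbon-nitrogen bond breaks and a carbon-oxygen double bond becomes a single bond. In the steps of one class the same bonds change and the same ones share an atom; the members have at most 9 non-hydrogen atoms.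

The starting molecule is an open chain in which two directly bonded nitrogens, N1 and a nitrogen bearing one hydrogen, stand between two carbonyl groups: the acetyl carbonyl at C7 on the side of N1 and the carbonyl C4-O8 on the side of the other nitrogen. Two bonds form and one breaks. N1-C7 breaks, and the acetyl group is lost from N1. C7-O8 forms, and the acetyl group is now attached through O8. N1-C4 forms, and C4-O8 drops to a single bond. At the saddle point the reacting atoms N1, C7, O8 and C4 form a ring of four atoms. The product holds a new three-membered ring made of C4, N1 and the nitrogen between them. In it C4 bears the amino group and the acetyloxy group, and N1 bears its methyl group and two ring bonds.

In this class one molecule passes through the saddle point; level, geometries and harmonic frequencies: B3LYP-D3(BJ)/def2-SVP, gas phase; both barriers count from the minimum at the reactant end of the path. Zero-point energy is what a molecule's vibrations keep at absolute zero; a barrier takes in its change from starting point to saddle point. The electronic barrier of this step, 70.6 kcal/mol, becomes 69.0 kcal/mol with zero-point energy: the correction amounts to -1.6 kcal/mol. 104 steps counted for the class: a median correction of -1.8 kcal/mol, four in five between -3.2 kcal/mol and -0.8 kcal/mol; this step's correction lies inside that range. Taking 1.8 kcal/mol off the electronic barrier of each of these steps gave the one with zero-point energy to within 1.4 kcal/mol in at least four cases in five: the margin to keep. The rule's answer for this step is 68.8 kcal/mol, the calculated barrier 69.0 kcal/mol; they part by 0.2 kcal/mol: inside the margin.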